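Start with what sits where. The nitrile ylide `CC[C:1]#[N+:6][CH2-:2]` has an ethyl group on C1, and N6 links C1 to C2, a methylene end with nothing else on it. The alkene `C[C:3](C)=[CH:7]CC#N` has two methyl groups on C3, and C7 has one hydrogen plus a methylene that leads to the cyano group. C1 is the substituted carbon of the ylide, C2 is the unsubstituted one, and C3 is the methyl-bearing carbon of the alkene. Those three give the two paths their names.

Either way the product is a five-membered ring holding one nitrogen. The methyl-bearing carbon at substituted carbon path is `CC[C:1]#[N+:6][CH2-:2].C[C:3](C)=[CH:7]CC#N>>CC[C:1]1=[N:6][CH2:2][C@H:7](CC#N)[C:3]1(C)C`. Here C1-C3 forms and C2-C7 forms, giving `CCC1=NC[C@H](CC#N)C1(C)C`, with the two methyl groups right next to the ring carbon that bears the ethyl group. The methyl-bearing carbon at unsubstituted carbon path is `CC[C:1]#[N+:6][CH2-:2].C[C:3](C)=[CH:7]CC#N>>CC[C:1]1=[N:6][CH2:2][C:3](C)(C)[C@H:7]1CC#N`. Here C1-C7 forms and C2-C3 forms, giving `CC[C:1]1=[N:6][CH2:2][C:3](C)(C)[C@H:7]1CC#N`, with the two methyl groups next to the ring methylene and the cyano arm next to the ethyl-bearing ring carbon. On both paths C3-C7 drops to a single bond and C1-N6 drops from a triple to a double bond.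

The forecaster reasoned that the insulated cyano group would leave an ordinary alkyl-substituted double bond. It reasoned that C2 would be the electron-rich end and C1 the electron-poor end. The forecaster expected the alkene to donate from C7 into C1, with positive character building up on C3 and the methylene end C2 closing onto it. The reverse pairing should leave negative character on C3, and the forecaster thought alkyl groups would destabilize that. The forecaster judged that this electronic matching would decide the question. The forecaster expected that the methyl-bearing carbon at unsubstituted carbon path would have the lower barrier.

Unless something else is named, an energy here is an electronic energy at ωB97M-V/def2-TZVP on geometries from B3LYP-D3(BJ)/def2-SVP in the gas phase and a barrier is counted from the separated molecules. The blind forecast that the methyl-bearing carbon at unsubstituted carbon path would have the lower barrier does not hold: the barrier in electronic energy above the separated molecules at ωB97M-V/def2-TZVP//B3LYP-D3(BJ)/def2-SVP in the gas phase on the methyl-bearing carbon at unsubstituted carbon path, 6.6 kcal/mol, and that on the methyl-bearing carbon at substituted carbon path, 6.0 kcal/mol, are about the same.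

Next, the two saddle points, one path at a time. One convention for talk of bond progress: bond orders are Wiberg bond orders in the IAO basis, at B3LYP-D3(BJ)/def2-SVP. Lengths come in here: C1-C3 at the transition state of the methyl-bearing carbon at substituted carbon path, 2.33 Å, is shorter than C2-C7, 2.57 Å. In terms of bond progress, C1-C3 and C2-C7 are about equally far along at the transition state of the methyl-bearing carbon at substituted carbon path. Over on the other route, C1-C7 at the transition state of the methyl-bearing carbon at unsubstituted carbon path, 2.42 Å, and C2-C3, 2.44 Å, are about the same, and C2-C3 and C1-C7 are about equally far along at the transition state of the methyl-bearing carbon at unsubstituted carbon path.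

With both saddle points in view, the gap itself: the barrier in electronic energy above the separated molecules at ωB97M-V/def2-TZVP//B3LYP-D3(BJ)/def2-SVP in the gas phase of the methyl-bearing carbon at substituted carbon path and that of the methyl-bearing carbon at unsubstituted carbon path lie 0.6 kcal/mol apart, which counts as about the same. The methyl-bearing carbon at substituted carbon path and the methyl-bearing carbon at unsubstituted carbon path lie too close to name a winner.

Side by side at the saddle point, the two paths are about the same in the mean share of their change in bond order that the two forming bonds have made and the synchronicity, all at the transition state. On position along the path, the transition state is early in both paths. Past the saddle points, for the products, the reaction energy in electronic energy between the separate, relaxed molecules of the two sides at ωB97M-V/def2-TZVP//B3LYP-D3(BJ)/def2-SVP in the gas phase on the methyl-bearing carbon at unsubstituted carbon path, -77.4 kcal/mol, and that on the methyl-bearing carbon at substituted carbon path, -78.1 kcal/mol, are about the same. For comparison, the barriers at the geometry's own level: the barrier in electronic energy above the separated molecules at B3LYP-D3(BJ)/def2-SVP in the gas phase on the methyl-bearing carbon at unsubstituted carbon path, 3.2 kcal/mol, and that on the methyl-bearing carbon at substituted carbon path, 2.9 kcal/mol, are about the same.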